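Student: How do I read this step from its structures, and what margin do I keep on the barrier of a further step like it?

Tutor: In `CC(C)C/[N:4]=[CH:1]/[N-:3][N+:8]#[C:2]C>>CC(C)C[n:4]1[c:2](C)[n:8][n:3][cH:1]1`, an isobutyl group sits on N4, a methyl group on C2 and a hydrogen on C1. As drawn, from left to right, this step is a ring closure of an N-imidoyl nitrile imine to a 4H-1,2,4-triazole. The reactant is an open chain. N4 is double-bonded to C1, and C1 is singly bonded to N3, which carries the formal negative charge. N3 is singly bonded to N8, which carries the formal positive charge and is triple-bonded to C2. N4 and C2 are the two ends of this chain, and the one new bond, C2-N4, joins them. C1-N4 drops to a single bond, and N3-C1 rises to a double bond. C2-N8, triple in the reactant, is drawn double in the product. The product is a neutral five-membered ring of two carbons and three nitrogens. In it, N4 bears single bonds to both ring carbons, and the formal charges of the chain are gone.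

Both barriers start from the reactant at its lowest located minimum; B3LYP-D3(BJ)/def2-SVP, gas phase, is the level of geometries, harmonic frequencies and energies alike; in this class one molecule passes through the saddle point. At absolute zero the vibrations still hold energy, the zero-point energy; its change up to the saddle point corrects the electronic barrier. This step's barrier goes from 6.0 kcal/mol in electronic energy to 5.6 kcal/mol with zero-point energy: by -0.4 kcal/mol. 65 of this class's steps give a median correction of -0.5 kcal/mol; their middle four fifths span -0.6 kcal/mol to -0.4 kcal/mol; the step told here lies at the upper end of that range. With only the electronic barrier of a further step in hand: take off 0.5 kcal/mol, keep 0.1 kcal/mol as margin; at least four of five counted steps lay inside. The rule's answer for this step is 5.5 kcal/mol, the calculated barrier 5.6 kcal/mol; they part by 0.1 kcal/mol: inside the margin.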